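Which bonds change in the step `COc1cccc([C:3]2=[CH:8][CH2:7]C[CH2:9]2)c1>>COc1cccc([C:3]2=[CH:9]C[CH:7]=[CH:8]2)c1.[H][H]`, and what stands at its reacting atoms? As drawn, from left to right, this step is a loss of dihydrogen from a five-membered ring (a 1,4-elimination across the ring). The two carbons that lose hydrogen are C7 and C9. Each is a ring methylene carbon with two hydrogens, and the ones that leave are H7 on C7 and H9 on C9. An unlabelled methylene group links C7 to C9. C7 is also bonded to C8, a vinylic carbon with one hydrogen. C9 is also bonded to C3, a vinylic carbon with no hydrogen that carries a benzene ring. The methoxy group stands on that benzene ring, meta to C3. The left side is one molecule, `COc1cccc([C:3]2=[CH:8][CH2:7]C[CH2:9]2)c1`, a cyclopentene with its double bond between C3 and C8. The right side holds two molecules: `COc1cccc([C:3]2=[CH:9]C[CH:7]=[CH:8]2)c1`, a cyclopentadiene with the meta-methoxyphenyl group on C3, and dihydrogen, `[H][H]`. The new bond is H7-H9, while H7-C7 and C9-H9 are gone. C7-C8 rises to a double bond, C3-C9 rises to a double bond, and C8-C3 drops to a single bond. On the product side, C7 and C9 each bear one hydrogen. Only the level of the energy changes: the geometries are those of B3LYP-D3(BJ)/def2-SVP; a reaction energy is the difference between the separate, relaxed molecules of the two sides; electronic energies in the gas phase are used throughout. For this step the calculation gives a reaction energy of 31.8 kcal/mol at B3LYP/def2-SVP and of 33.3 kcal/mol at B3LYP-D3(BJ)/def2-SVP; the shift is +1.5 kcal/mol. In this class, with 210 steps counted, the shift has a median of +1.7 kcal/mol, eight of ten from +1.4 kcal/mol to +2.1 kcal/mol; among those counted, this step lies inside that span. With a further step of this class in hand, add 1.7 kcal/mol to its reaction energy at B3LYP/def2-SVP to estimate the one at B3LYP-D3(BJ)/def2-SVP; the margin is 0.4 kcal/mol, that span's farthest reach from its median; such a margin covers the move from one level to the other and says nothing of the error left at the second. For this step the rule yields 31.8 kcal/mol plus 1.7 kcal/mol, that is 33.5 kcal/mol; the calculation at B3LYP-D3(BJ)/def2-SVP has 33.3 kcal/mol; the difference, 0.2 kcal/mol, is inside the margin.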